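`O=c1o[cH:4][cH:6][cH:8][c:9]1C(F)(F)F.c1csc([C:7]#[CH:1])c1>>O=C1O[C@H:4]2[CH:6]=[CH:8][C@:9]1(C(F)(F)F)[CH:1]=[C:7]2c1cccs1`

`O=c1o[cH:4][cH:6][cH:8][c:9]1Cl.c1csc([C:7]#[CH:1])c1>>O=C1O[C@H:4]2[CH:6]=[CH:8][C@:9]1(Cl)[CH:1]=[C:7]2c1cccs1`

The two reactions shown share their class: either one, taken from left to right as drawn, is a Diels-Alder reaction of a 2-pyrone with an alkyne.

One swap separates the two drawings: the trifluoromethyl member has a trifluoromethyl group on C9 of the pyrone, and the chloro member has a chlorine atom on that carbon. Left-hand side of each: two separate molecules. One is the substituted pyrone, its ring running through the carbonyl carbon, the ring oxygen, C4, C6, C8 and C9. The other is the alkyne, the same molecule in both members, with C1 as its terminal carbon and C7 as the carbon attached to the thiophene ring. Right-hand side of each: one bridged bicyclic lactone. Two bonds are new there, C9-C1 and C4-C7. No bond is gone outright; the remaining changes are in bond multiplicity. C9-C8 drops to a single bond, C6-C4 drops to a single bond, and C8-C6 rises to a double bond. C1-C7, a triple bond on the left-hand side, is a double bond on the right-hand side. The carbonyl carbon and the ring oxygen now bridge C9 and C4.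

Now the changed group. It sits directly on C9, an atom of the new bond C9-C1. On the left-hand side C9 is a pyrone ring carbon; on the right-hand side it is a quaternary carbon bonded to the group, the carbonyl carbon, C8 and C1. From C4-C7 the group is further off, with C8 and C6 lying between C9 and C4.

A reaction energy is, for both members, the difference between the separate, relaxed molecules of the two sides, left-hand side subtracted from right-hand side; two reaction energies within 1.0 kcal/mol of each other are too close to call; otherwise the more negative one is named as the lower; the level B3LYP-D3(BJ)/def2-SVP and the gas phase are common to the four reaction energies; reactants and products keep the structures optimised at B3LYP-D3(BJ)/def2-SVP, where their harmonic frequencies are computed as well; in the free energies the temperature is 298.15 K and each molecule is an ideal gas at 1 atm; where two molecules become one, the free motion of two is traded for vibration in one, and the entropy so lost puts the reaction energy in free energy above the electronic one.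

In electronic energy the trifluoromethyl member shows a reaction energy of -37.9 kcal/mol, the chloro member one of -36.4 kcal/mol, so that the trifluoromethyl member lies 1.5 kcal/mol lower.

The trifluoromethyl member has a reaction energy of -20.2 kcal/mol in free energy, the chloro member one of -18.9 kcal/mol; the difference comes to 1.3 kcal/mol, and the lower value belongs to the trifluoromethyl member.

Subtracting the trifluoromethyl member's reaction energy from the chloro member's gives the energy of a formal exchange: the chloro member's reaction forwards, the trifluoromethyl member's backwards.

The trifluoromethyl member's reaction energy shifts by +17.7 kcal/mol between electronic energy and free energy; the chloro member's shifts by +17.5 kcal/mol; with its sign, the difference is +1.5 kcal/mol before and +1.3 kcal/mol after the change, 0.2 kcal/mol apart.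

From 315 reactions of this class 533 pairs were formed and counted: signs aside, the median is 17.9 kcal/mol for a reaction energy's shift and 0.6 kcal/mol for a difference's change, and 1.9 kcal/mol bounds the change in eight pairs out of ten; a lower member is named in electronic energy in 414 pairs; in free energy that member stays lower in 359, gives way in 2, and the call is too close in 53; that count includes this pair.

Given a further pair from this class, estimate the difference in free energy by the one in electronic energy; eight times out of ten the two lie within 1.9 kcal/mol; the ranking is kept in 359 of 414 ranked pairs; one reaction energy alone shifts by 17.9 kcal/mol in the median, at least double the 0.6 kcal/mol of a difference; the 1.9 kcal/mol reflects how the differences scatter, not how accurate the harmonic treatment is.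

In this pair the difference changes by 0.2 kcal/mol, within the rule's 1.9 kcal/mol; the ranking is the same both times: the trifluoromethyl member lies lower in electronic energy and in free energy.

How often such an estimate holds was counted on some computed cases of the class; for further cases it may hold less often.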